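Notes to self on the fragmentation `C/[C:5](=[N:9]/[CH2:3][C:2](=O)O)[NH2:6]>>C[C-:5]=[N+:9]=[CH2:3].O=[C:2](O)[NH2:6]`. Start from what is drawn. The reactant `C/[C:5](=[N:9]/[CH2:3][C:2](=O)O)[NH2:6]` has C5 carrying a methyl group, the amino nitrogen N6 and a double bond to N9. N9 is tied to the methylene carbon C3, and C3 carries the acid carbon C2 with its carbonyl oxygen and hydroxyl group. Counting round N6, C5, N9, C3, C2 gives five atoms, so the reacting atoms can sit in a ring of five at the transition state. The bookkeeping: C2-N6 forms, C5-N6 breaks, C3-C2 breaks. What leaves is `[NH2:6][C:2](=O)O`, with N6 now on C2. What stays is `[CH2:3]=[N+:9]=[C-:5]C`, drawn with a negative formal charge on C5 and a positive one on N9.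

What would one expect from the drawing alone? The forecaster reasoned that N6 must add to C2 ahead of any cleavage, so it expected C2-N6 to develop before C5-N6. The forecaster pictured an addition phase and then a fragmentation phase over a single transition state, so the path should run in two stages. The forecaster judged the charged product fragment to be very high in energy, and it reasoned that this should push the transition state to the late side. The forecaster argued that the barrier should be very large, since three bonds change and the amidine unit is given up.

Now walk the path. Two conventions come in here: energies are given in electronic energy at B3LYP-D3(BJ)/def2-SVP in the gas phase, unless something else is named, and a barrier is counted from the minimum at the reactant end of the path. Also, the bond orders are of Wiberg's kind, in the IAO basis.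

The opening thing to look at is the N6 to C2 contact against the two bonds that have to go. The calculation gives a point where at 26% of the stretch of the path in which the bonds change the electronic energy at B3LYP-D3(BJ)/def2-SVP in the gas phase is 52.8 kcal/mol above the minimum at the reactant end of the path, with C2-N6 at 1.83 Å (bond order 0.41), C5-N6 at 1.69 Å (0.85), C3-C2 at 1.56 Å (0.90).

Where is the top? According to the calculation, the transition state comes at 58% of the stretch of the path in which the bonds change. The climb to it comes out as an 87.7 kcal/mol barrier in electronic energy above the minimum at the reactant end of the path at B3LYP-D3(BJ)/def2-SVP in the gas phase. Single points on the same geometries give an 87.0 kcal/mol barrier in electronic energy above the minimum at the reactant end of the path at ωB97M-V/def2-TZVP//B3LYP-D3(BJ)/def2-SVP in the gas phase. On the height: the blind forecast of 58.0 kcal/mol for the barrier in electronic energy above the minimum at the reactant end of the path at B3LYP-D3(BJ)/def2-SVP in the gas phase came out 29.7 kcal/mol too low. On the position: the blind forecast that the transition state would be late holds: judged by how far the bond changes have come, the transition state is late.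

Past the top, the bond to watch is the carbon-carbon link between the methylene and the acid carbon, next to whatever remains of the old amidine carbon-nitrogen bond. The calculation gives that at 75% of the stretch of the path in which the bonds change the electronic energy at B3LYP-D3(BJ)/def2-SVP in the gas phase is 85.7 kcal/mol above the minimum at the reactant end of the path, with C2-N6 at 1.50 Å (bond order 0.91), C5-N6 at 2.89 Å (0.02), C3-C2 at 1.78 Å (0.59).

Next the sequence, taken bond by bond from the midpoints of change. In the calculation C2-N6 reaches half of its change at 34% of the stretch of the path in which the bonds change, and C5-N6 reaches half of its change at 37% of that stretch. For the third bond, C3-C2 reaches half of its change at 80% of that stretch. As for how the carbon-carbon cleavage stands against the new bond, along the path C2-N6 changes before C3-C2. Against the other cleavage, along the path C3-C2 lags behind C5-N6.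

On the sequence of the two bonds at N6: the blind forecast that C2-N6 would change before C5-N6 along the path does not hold: along the path C2-N6 and C5-N6 change together. On the shape of the path: the forecast that the path would run in two stages does not hold: along the path the bonds change in one stage.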